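The groups around the reacting atoms can be read straight off the drawing: `O=C(c1ccc([C:7]#[N+:2][S-:8])cc1)C(F)(F)F.Cl[C:9]#[CH:1]>>O=C(c1ccc(-[c:7]2[n:2][s:8][c:9](Cl)[cH:1]2)cc1)C(F)(F)F`. As drawn, from left to right, this step is a 1,3-dipolar cycloaddition of a nitrile sulfide to an alkyne.

The nitrile sulfide `O=C(c1ccc([C:7]#[N+:2][S-:8])cc1)C(F)(F)F` is a chain of three atoms: C7 is triple-bonded to N2, and N2 is joined to S8. As drawn, N2 carries a positive formal charge and S8 a negative one. S8 is the end of the chain and bears no other group. C7 bears a benzene ring, and para to C7 on that ring stands a ketone carbonyl with a trifluoromethyl group on its other side. This ketone and its trifluoromethyl group take no part in the bond changes. The alkyne `[CH:1]#[C:9]Cl` has two carbons, C9 and C1, joined by a triple bond. C9 bears chlorine and C1 bears hydrogen, so the two ends of the alkyne differ.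

Two bonds form between the molecules: C7-C1 and S8-C9. The carbon carrying the benzene ring is joined to the hydrogen-bearing end of the alkyne, and sulfur is joined to the chlorine-bearing end. C7-N2 gives up its triple bond, and C1-C9 gives up its triple bond. The nitrogen-sulfur link stays in place, and no atom leaves.

The product `O=C(c1ccc(-[c:7]2[cH:1][c:9](Cl)[s:8][n:2]2)cc1)C(F)(F)F` has a new five-membered ring with nitrogen and sulfur side by side and no formal charges. In it, C9 bears chlorine, C1 bears hydrogen, and C7 bears the benzene ring with its ketone.

Counted from the separated molecules: electronic energies, gas phase, geometries from B3LYP-D3(BJ)/def2-SVP throughout. The barrier of this step: 8.5 kcal/mol at B3LYP-D3(BJ)/def2-SVP; 10.4 kcal/mol at B3LYP-D3(BJ)/def2-TZVP; the move, +1.9 kcal/mol. The class's own record, 298 steps computed alike: a median move of +2.4 kcal/mol, eight of ten from +1.8 kcal/mol to +3.4 kcal/mol: this step lies inside that span. What to allow for on a next step of this class computed alike: 1.0 kcal/mol around the barrier at B3LYP-D3(BJ)/def2-SVP with the class's median added, as in eight of ten or more of these steps. Tried on this step: 10.9 kcal/mol expected, 10.4 kcal/mol found at B3LYP-D3(BJ)/def2-TZVP: off by 0.5 kcal/mol, inside the allowance.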